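`COC(=O)[CH:4]=[N+:8]=[N-:1].C/[N:5]=[CH:7]/CC(F)F`

Which bonds have to be made and broken between C4, C7, N1, N5 and N8 in `COC(=O)[CH:4]=[N+:8]=[N-:1].C/[N:5]=[CH:7]/CC(F)F>>COC(=O)[C@@H:4]1[N:8]=[N:1][N:5](C)[C@@H:7]1CC(F)F`?

The step drawn here, read from left to right, is a 1,3-dipolar cycloaddition of a diazo compound to an imine.

Two new bonds form, C4-C7 and N1-N5. C4-N8 drops to a single bond, and C7-N5 drops to a single bond as well. Now look at what sits on these atoms. The diazo compound is a chain of three atoms, C4, N8 and N1. C4 carries one hydrogen and the methyl ester group, N8 bears a formal positive charge, and the terminal N1 bears a formal negative charge. In the imine, N5 carries a methyl group. Its partner C7 carries one hydrogen and a methylene group, and that methylene is bonded to a carbon with two fluorines and one hydrogen. The product is a five-membered ring that runs C4, N8, N1, N5, C7 and closes back on C4. It has no formal charge, and C4 and C7 are each drawn as a stereocentre with one hydrogen.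

A solvent model enters by single points alone, on the geometries optimised in the gas phase; a barrier is counted from the separated molecules; the barriers told here are electronic energies, all at B3LYP-D3(BJ)/def2-SVP.

This step's barrier is 19.2 kcal/mol in a conductor-like polarizable continuum model of acetonitrile and 18.2 kcal/mol in the SMD (solvation model based on density) continuum model of acetonitrile: the change of model shifts the barrier by -1.0 kcal/mol.

In the class as counted, 65 steps, the shifts centre on a median of -0.9 kcal/mol, with eight of ten inside -1.5 kcal/mol to -0.4 kcal/mol; this step is one of the counted; it lies within that span.

As for a further step of this class, the barrier in the SMD model of acetonitrile is estimated as the one in the conductor-like model of acetonitrile less 0.9 kcal/mol; the margin that goes with the estimate is 0.6 kcal/mol, the span's greatest distance from the median; the margin is on the shift alone, not on how true either model is; at 0.6 kcal/mol the margin is over half of the median's 0.9 kcal/mol: the rule says which way the barrier shifts rather than how far.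

On the present step 19.2 kcal/mol less 0.9 kcal/mol comes out at 18.3 kcal/mol; the calculation in the SMD model of acetonitrile gives 18.2 kcal/mol, so that 0.1 kcal/mol lies between the two, inside the margin; without the 0.9 kcal/mol of the rule the gap is 1.0 kcal/mol.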